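`C[C:5]1(C)[NH:9]O[C:7](=O)[C@@H:3]1N`

I start with the ring in which the bonds change. At the saddle point the reacting atoms form a ring of four atoms: C5, C3, C7 and N9. I write the step out to see it: `C[C:5]1(C)[NH:9]O[C:7](=O)[C@@H:3]1N>>C[C:5](C)=[CH:3]N.O=[C:7]1O[NH:9]1`.

Now I read the reactant, `C[C:5]1(C)[NH:9]O[C:7](=O)[C@@H:3]1N`. It is a five-membered ring as drawn. C5 carries two methyl groups and is bonded to N9 and to C3. C3 carries the amino group and is bonded to the carbonyl carbon C7. An oxygen joins C7 to N9.

What must happen? C5-N9 breaks. C3-C7 breaks. That cuts the molecule into two parts. C5 and C3 stay joined, and C5-C3 rises to a double bond, which gives `CC(C)=CN`. On the other side, N9 and C7 are already linked through the oxygen. N9-C7 forms, so a three-membered ring closes in `O=C1NO1`. One bond forms, two break. I commit to that reading and move on.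

The next thing I need is an energy, and with it a convention. Here it is: barriers are counted from the minimum at the reactant end of the path; unless something else is named they are given in electronic energy, in the gas phase, at B3LYP-D3(BJ)/def2-SVP. The saddle point and the minima on both sides were optimised there; the other levels are single points on those structures.

My questions are these. How high is the barrier? How far does the number differ when the level is changed? What does the dispersion term contribute?

I take the shifts before the barriers. The dispersion term comes as the opening item: at B3LYP-D3(BJ)/def2-SVP, in electronic energy, the D3(BJ) dispersion term moves the barrier, counted from the minimum at the reactant end of the path, by 0.5 kcal/mol, which counts as about the same. Next I change to the second level, and in electronic energy in the gas phase, the change from B3LYP-D3(BJ)/def2-SVP to M06-2X/def2-TZVP//B3LYP-D3(BJ)/def2-SVP raises the barrier, counted from the minimum at the reactant end of the path, by 4.1 kcal/mol. Then the third, where in electronic energy in the gas phase, the change from B3LYP-D3(BJ)/def2-SVP to ωB97M-V/def2-TZVP//B3LYP-D3(BJ)/def2-SVP raises the barrier, counted from the minimum at the reactant end of the path, by 4.0 kcal/mol.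

Now the barriers themselves, in that order of levels. The calculation finds that, with the saddle point and the minima on both sides kept as optimised at B3LYP-D3(BJ)/def2-SVP, the barrier in electronic energy above the minimum at the reactant end of the path in the gas phase comes to 76.2 kcal/mol at B3LYP-D3(BJ)/def2-SVP, 75.7 kcal/mol at B3LYP/def2-SVP, 80.3 kcal/mol at M06-2X/def2-TZVP and 80.2 kcal/mol at ωB97M-V/def2-TZVP.

One question is left. Where does the product end of the path lie? I go through the levels again. On the geometry's own level I find a reaction energy of 42.7 kcal/mol in electronic energy between the minima at the two ends of the path at B3LYP-D3(BJ)/def2-SVP in the gas phase. With the dispersion term left out there is a reaction energy of 40.3 kcal/mol in electronic energy between the minima at the two ends of the path at B3LYP/def2-SVP//B3LYP-D3(BJ)/def2-SVP in the gas phase. The second level yields a reaction energy of 43.1 kcal/mol in electronic energy between the minima at the two ends of the path at M06-2X/def2-TZVP//B3LYP-D3(BJ)/def2-SVP in the gas phase. The third level has a reaction energy of 44.6 kcal/mol in electronic energy between the minima at the two ends of the path at ωB97M-V/def2-TZVP//B3LYP-D3(BJ)/def2-SVP in the gas phase.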